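Exam question: for the step `Clc1cccc([N:2]=[N+:1]=[N-:8])c1.C/[CH:6]=[CH:5]/[N+](=O)[O-]>>C[C@H:6]1[N:2](c2cccc(Cl)c2)[N:1]=[N:8][C@@H:5]1[N+](=O)[O-]`, trace the path from the reactant end to the product end, and state where the transition state lies, how high the barrier is and how the new bonds change.

Answer. At the reactant end stand the two partners, the azide `Clc1cccc([N:2]=[N+:1]=[N-:8])c1` and the alkene `C/[CH:6]=[CH:5]/[N+](=O)[O-]`. In the azide, a chain of three nitrogens runs from N2, which carries the aryl ring, through the central N1 to the terminal N8. The aryl ring holds its chlorine meta to N2. In the alkene, C6 carries the methyl group, C5 carries the nitro group, and a double bond joins the two carbons. Two bonds must form, N2-C6 and N8-C5. C6-C5 drops to a single bond, and so does N2-N1. In the product `C[C@H:6]1[N:2](c2cccc(Cl)c2)[N:1]=[N:8][C@@H:5]1[N+](=O)[O-]`, N2 keeps the aryl ring, C6 keeps the methyl group and C5 keeps the nitro group. The new ring has five members, three nitrogens and two carbons. The step drawn here, read from left to right, is a 1,3-dipolar cycloaddition of an azide to an alkene.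

What remains open is how the energy runs along the path and how the new bonds change on the way. The setting, unless another is named: electronic energy, B3LYP-D3(BJ)/def2-SVP, the gas phase, with a barrier measured from the complex of the two partners. Bond orders are Wiberg bond orders in the IAO basis.

The atoms to watch are N2, C6, N8 and C5: the point at 3% of the stretch of the path in which the bonds change has an electronic energy at B3LYP-D3(BJ)/def2-SVP in the gas phase of 13.5 kcal/mol above the complex of the two partners, with 2.48 Å for N2-C6 (bond order 0.07), 2.69 Å for N8-C5 (0.04).

Where does the transition state lie? The transition state comes at 47% of the stretch of the path in which the bonds change. How high is the barrier? The calculation gives a barrier that comes to 23.3 kcal/mol above the complex of the two partners, in electronic energy at B3LYP-D3(BJ)/def2-SVP in the gas phase. Beside it stands a barrier that comes to 26.5 kcal/mol above the complex of the two partners, in electronic energy at ωB97M-V/def2-TZVP//B3LYP-D3(BJ)/def2-SVP in the gas phase.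

How far have the forming bonds come at the transition state? The two forming bonds have made 36% of their change in bond order at the transition state, on average: by that measure (under 40% early, over 60% late) it is early; where it lies on the way, in per cent of the stretch, is another measure. Which of N2-C6 and N8-C5 has come further there? At the transition state, N2-C6 and N8-C5 are about equally far along. Do the bonds change together or one after the other? Along the path N2-C6 and N8-C5 change together. The path runs in one stage. At what point of the stretch is each bond half changed? N2-C6 is half changed at 56% of the stretch of the path in which the bonds change, and N8-C5 is half changed at 59% of that stretch.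

Once more N2, C6, N8 and C5 are the atoms to look at: the point at 74% of the stretch of the path in which the bonds change has an electronic energy at B3LYP-D3(BJ)/def2-SVP in the gas phase of 13.4 kcal/mol above the complex of the two partners, with 1.80 Å for N2-C6 (bond order 0.70), 1.86 Å for N8-C5 (0.69).

The path goes on beyond the point at 74% of that stretch: the energy there is still 27.4 kcal/mol above the minimum at the product end of the path. In the calculation, the step has a reaction energy that comes to -14.0 kcal/mol between the minima at the two ends of the path, in electronic energy at B3LYP-D3(BJ)/def2-SVP in the gas phase.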